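Question: in the addition drawn as `N#C[C:2]([CH:3]=[CH2:6])=[CH2:7].C=C[CH:8]=[O:5]>>C=C[C@@H:8]1[CH2:7][C:2](C#N)=[CH:3][CH2:6][O:5]1`, does the charge of the terminal methylene carbon of the vinyl group on the cyano-bearing chain change more on the way to the transition state than that of any other reacting atom?

Answer: a chain of four carbons with a cyano group meets the aldehyde group of a second molecule, which keeps its own vinyl group untouched. C7-C8 forms and C6-O5 forms, and a ring of six atoms with one oxygen closes. In the calculation, partner A is `[CH2:6]=[CH:3][C:2](=[CH2:7])C#N`, which bears C2, C3, C6 and C7, and partner B is `C=C[CH:8]=[O:5]`, which bears O5 and C8. For this pair, where the path begins, the two partners lie side by side in one complex.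

Reactant end of the path, transition state, product end: in that order, the labelled atoms' IAO charges, at B3LYP-D3(BJ)/def2-SVP, in e: C7 -0.24, -0.27, -0.25; C2 -0.03, 0.00, -0.04; C3 -0.14, -0.16, -0.12; C6 -0.27, -0.11, -0.04; C8 0.25, 0.16, 0.09; O5 -0.39, -0.42, -0.39.

C6 is the methylene end of the vinyl group, the carbon that is joined to the aldehyde oxygen in the product, and on the way to the transition state C6 has become more positive by 0.16 e: the largest such shift among the labelled atoms. For the whole molecule that holds the cyano group, partner A as a whole bears a net charge of +0.15 e at the transition state: it has given up that much negative charge to the other partner.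

Bond by bond, the Wiberg order (IAO basis, at B3LYP-D3(BJ)/def2-SVP) at the reactant end of the path, the transition state, the product end: C7-C8 0.00, 0.42, 0.98; C6-O5 0.01, 0.40, 0.98; C2-C3 1.04, 1.36, 1.78; C7-C2 1.80, 1.37, 1.00; C3-C6 1.92, 1.44, 1.03; C8-O5 1.85, 1.41, 0.93.

The reacting atoms form a ring of six atoms in an endo transition state, and among the carbon-carbon and carbon-oxygen bonds of that ring none of the bonds that form or break is clearly ahead at the transition state: each has gone through 41% to 43% of its change in bond order. C7-C8 makes up 55% of the stretching of the two forming bonds in the transition state's imaginary mode (553i cm-1): the largest share. C6 is the end of two changing bonds, one to its vinyl neighbour C3 and one to the oxygen O5, and the calculation offers the Wiberg orders of an atom's own changing bonds, summed at the reactant end of the path, then at the transition state, then at the product end: C6 (C6-O5 and C3-C6): 1.93, 1.84, 2.01, with a value at the transition state that is neither its lowest nor its highest by as much as 0.10. For the closing of C7-C8 and C6-O5 the computed path shows a barrier in electronic energy above the separated molecules at ωB97M-V/def2-TZVP//B3LYP-D3(BJ)/def2-SVP in the gas phase that comes to 28.0 kcal/mol.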